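Let us start with what stands on the board: `C[O:8][C:7][CH2:5]c1cccc(C#N)c1>>C[O:8]/[CH:7]=[CH:5]/c1cccc(C#N)c1`. As drawn, C7 has two neighbours: O8, which carries a methyl group, and C5. C5 carries H5, a second hydrogen and a benzene ring, and that ring has a cyano group in the meta position. On the right of the arrow, the former H5 stands on C7, and a double bond joins C5 and C7. As drawn, from left to right, this step is a 1,2-shift of hydrogen in a singlet carbene. Reading the two sides against each other, the H5-C7 bond forms, the H5-C5 bond breaks, and C5-C7 rises to a double bond. The ring and the cyano group are drawn alike on both sides.

So we have three questions for the board. How high is the saddle point for moving H5 from C5 to C7? How much energy separates the two ends of the step? And how far do those two numbers differ from level to level while the structures stay as they are?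

We take the saddle point and the minima on both sides as optimised at B3LYP-D3(BJ)/def2-SVP in the gas phase. Every other level here is a single point on those optimised structures. Here the level is B3LYP-D3(BJ)/def2-SVP in the gas phase, energies are told in electronic energy and a barrier is measured from the reactant at its lowest located minimum, save where something else is named. For this step the calculation gives a barrier of 19.1 kcal/mol at B3LYP-D3(BJ)/def2-SVP in the gas phase, in electronic energy, above the reactant at its lowest located minimum. From left to right, the step comes out with a -55.1 kcal/mol reaction energy at B3LYP-D3(BJ)/def2-SVP in the gas phase, in electronic energy, between the reactant and the product, each at its lowest located minimum.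

What do we find when we hold the structures and change the basis set? Our first single point shows a barrier of 21.9 kcal/mol at B3LYP-D3(BJ)/6-31G(d)//B3LYP-D3(BJ)/def2-SVP in the gas phase, in electronic energy, above the reactant at its lowest located minimum. Across the step, we read a -53.4 kcal/mol reaction energy at B3LYP-D3(BJ)/6-31G(d)//B3LYP-D3(BJ)/def2-SVP in the gas phase, in electronic energy, between the reactant and the product, each at its lowest located minimum. With B3LYP-D3(BJ)/def2-SVP as the reference, B3LYP-D3(BJ)/6-31G(d)//B3LYP-D3(BJ)/def2-SVP gives a barrier, counted from the reactant at its lowest located minimum, that is 2.8 kcal/mol higher, in electronic energy in the gas phase. The second single point in this series shows a barrier of 20.6 kcal/mol at B3LYP-D3(BJ)/def2-TZVP//B3LYP-D3(BJ)/def2-SVP in the gas phase, in electronic energy, above the reactant at its lowest located minimum. Across the step, it comes to a -53.1 kcal/mol reaction energy at B3LYP-D3(BJ)/def2-TZVP//B3LYP-D3(BJ)/def2-SVP in the gas phase, in electronic energy, between the reactant and the product, each at its lowest located minimum. With B3LYP-D3(BJ)/def2-SVP as the reference, B3LYP-D3(BJ)/def2-TZVP//B3LYP-D3(BJ)/def2-SVP gives a barrier, counted from the reactant at its lowest located minimum, that is 1.5 kcal/mol higher, in electronic energy in the gas phase.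

Now we turn to the other functional on the board, again with two basis sets and again on the same optimised structures. What stands at the saddle point here? The first of the pair has a barrier of 21.4 kcal/mol at M06-2X/6-31G(d)//B3LYP-D3(BJ)/def2-SVP in the gas phase, in electronic energy, above the reactant at its lowest located minimum. For the two ends of the step, we write down a -52.7 kcal/mol reaction energy at M06-2X/6-31G(d)//B3LYP-D3(BJ)/def2-SVP in the gas phase, in electronic energy, between the reactant and the product, each at its lowest located minimum. With B3LYP-D3(BJ)/def2-SVP as the reference, M06-2X/6-31G(d)//B3LYP-D3(BJ)/def2-SVP gives a barrier, counted from the reactant at its lowest located minimum, that is 2.3 kcal/mol higher, in electronic energy in the gas phase. The second of the pair has a barrier of 20.4 kcal/mol at M06-2X/6-311+G(d,p)//B3LYP-D3(BJ)/def2-SVP in the gas phase, in electronic energy, above the reactant at its lowest located minimum. For the two ends, the computed value is a -51.7 kcal/mol reaction energy at M06-2X/6-311+G(d,p)//B3LYP-D3(BJ)/def2-SVP in the gas phase, in electronic energy, between the reactant and the product, each at its lowest located minimum. With B3LYP-D3(BJ)/def2-SVP as the reference, M06-2X/6-311+G(d,p)//B3LYP-D3(BJ)/def2-SVP gives a barrier, counted from the reactant at its lowest located minimum, that is 1.3 kcal/mol higher, in electronic energy in the gas phase.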